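`COC(=O)[C:2]#[N+:4][N-:7]C.CO[C@H](C)[CH:8]=[O:6]`

The ring of atoms in which the bonds change has five members: C2, N4, N7, C8 and O6. The reaction as drawn: `COC(=O)[C:2]#[N+:4][N-:7]C.CO[C@H](C)[CH:8]=[O:6]>>COC(=O)[C:2]1=[N:4][N:7](C)[C@H:8]([C@@H](C)OC)[O:6]1`.

As drawn, from left to right, this step is a 1,3-dipolar cycloaddition of a nitrile imine to a carbonyl group.

Note to self on who is who. In the first partner, `C[N-:7][N+:4]#[C:2]C(=O)OC`, the chain runs from the ester group through C2 to N4 and on to N7, which carries a methyl group. C2 and N4 are joined by a triple bond as drawn, N4 has the formal plus charge and N7 the formal minus charge. In the second partner, `CO[C@H](C)[CH:8]=[O:6]`, C8 is the aldehyde carbon, double-bonded to O6 and carrying one hydrogen. Its neighbour is a stereocentre with a methoxy group and a methyl group.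

Now across the arrow. Two bonds form, C2-O6 and N7-C8. O6-C8 drops to a single bond. C2-N4 is a double bond in the drawn product. The formal charges are gone there, C2 still has the ester group and N7 still has its methyl group. C8 is drawn as a stereocentre in the product. C2 is bonded to O6 and N4, C8 to O6 and N7, so the ring is closed.

Bookkeeping for everything below: unless something else is named, barriers are counted from the complex of the two partners and given in electronic energy, in the gas phase, at B3LYP-D3(BJ)/def2-SVP. Also, bond orders are Wiberg bond orders in the IAO basis.

Now the path, from the reactant end. The atoms to look at are the pairs C2 with O6 and N7 with C8. On the reactant side of the stretch, the point at 1% of the stretch of the path in which the bonds change has an electronic energy at B3LYP-D3(BJ)/def2-SVP in the gas phase of 5.8 kcal/mol above the complex of the two partners, with 2.74 Å for C2-O6 (bond order 0.03), 2.49 Å for N7-C8 (0.08).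

Where does the transition state lie?

The transition state is reached at 48% of the stretch of the path in which the bonds change.

How high is it? The climb comes out as a barrier of 10.3 kcal/mol in electronic energy above the complex of the two partners at B3LYP-D3(BJ)/def2-SVP in the gas phase. Right beside it stands a barrier of 11.6 kcal/mol in electronic energy above the complex of the two partners at ωB97M-V/def2-TZVP//B3LYP-D3(BJ)/def2-SVP in the gas phase.

How far have the two forming bonds come there? At the transition state the two forming bonds stand, on average, at 26% of their change in bond order; under 40% counts as early and over 60% as late, so it is early; the per cent of the stretch measures something else, the place on the way. The path runs in one stage.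

Next, on the product side of the transition state, look again at C2 with O6 and N7 with C8: the point at 77% of the stretch of the path in which the bonds change has an electronic energy at B3LYP-D3(BJ)/def2-SVP in the gas phase of 3.9 kcal/mol below the complex of the two partners, with 1.78 Å for C2-O6 (bond order 0.65), 1.79 Å for N7-C8 (0.70).

The point at 77% of that stretch is not the path's end: its energy stands 39.9 kcal/mol above the minimum at the product end of the path. The calculation gives a reaction energy of -43.8 kcal/mol in electronic energy between the minima at the two ends of the path at B3LYP-D3(BJ)/def2-SVP in the gas phase.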